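A forecaster shown `O=C(CO[c:9]1[cH:2][c:1](/C=C2/C(=O)N(c3c(CC)cccc3)/C(S2)=N/c2c(CC)cccc2)ccc1)O.[CH3:8]>>C(=C1\C(=O)N(/C(S1)=N/c1ccccc1CC)c1ccccc1CC)/[C:1]1C=CC=[C:9](OCC(O)=O)[C@H:2]1[CH3:8]` would first think of the methyl radical attacking a ring carbon, with C2 changing from flat to tetrahedral as C2-C8 forms. The drawing shows an addition of a small carbon radical to a ring carbon of a six-membered aromatic ring. In the substrate the six-membered ring carries C2 with one hydrogen, and C2 is bonded to both C1 and C9. C1 bears the exocyclic alkene carbon and C9 bears the ether oxygen.

The forecaster reasoned from methyl addition to unsubstituted benzene as its baseline. It expected much of the unpaired spin to land on C1 and to spread into the exocyclic double bond. That delocalisation should lower the barrier, since some of it would be felt at the transition state. The forecaster judged that the alkoxy group on C9 would contribute little electronically, in the mistaken belief that C9 should carry little spin; C9 is ortho to the attacked carbon and so is one of the spin-bearing positions. The forecaster assumed that dispersion attraction from the large substrate would lower the energy relative to the separated species. The forecaster concluded that the barrier should lie a little below that of benzene. The forecaster argued that the new carbon-carbon sigma bond would repay the cost to the ring, so the transition state should be early. Its forming bond should be slightly longer than for benzene.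

OrbMol v2 (a neural network potential) produced both geometries and energies. The measure is gas-phase electronic energy, from the separated molecules.

In the drawn product C2 carries the methyl group and its hydrogen, and C1-C2 and C9-C2 each drop to a single bond. The ring bonds around the attacked carbon show a C1-C2 distance of 1.39 Å in the path's first minimum and C9-C2 measuring 1.39 Å at the start of the path. Next come C1-C2 measuring 1.41 Å at the saddle and C9-C2 measuring 1.41 Å in the transition structure. Then come C1-C2 measuring 1.51 Å at the product end, C9-C2 measuring 1.50 Å at the path's end and C2-C8 measuring 1.55 Å at the path's end.

Turning to the energetics, the two sides of the step differ by a -27.7 kcal/mol reaction energy between the separated, relaxed molecules of both sides. The climb to the transition state comes out as a 3.5 kcal/mol barrier. The blind guess of 6.5 kcal/mol for the barrier turned out 3.0 kcal/mol too high. The path started from one initial conformer.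

For the new carbon-carbon bond, the computed structure shows a C2-C8 length of 2.30 Å in the transition structure. The forecast of 2.30 Å for C2-C8 proved right to the printed digit. The potential was fitted to ωB97M-V with def2-TZVPD. The energy of the separated reactants was raised by four tenths of a kcal/mol, to agree with DFT on similar steps.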